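`C/[N+:3]([CH2-:1])=[CH:8]\C#N.C[Si](C)(C)[C:7]#[CH:6]`

A: Which bonds have to be made and broken, C8-C6 and C1-C7 among them, in `C/[N+:3]([CH2-:1])=[CH:8]\C#N.C[Si](C)(C)[C:7]#[CH:6]>>C[Si](C)(C)[C:7]1=[CH:6][C@@H:8](C#N)[N:3](C)[CH2:1]1`?

B: As drawn, from left to right, this step is a 1,3-dipolar cycloaddition of an azomethine ylide to an alkyne. On the left stand two molecules. One is the ylide: N3 carries a methyl group and a formal positive charge, C1 is a methylene end with a formal negative charge, and C8 is a carbon with one hydrogen and a cyano group, joined to N3 by a double bond. The other is a terminal alkyne: C7 carries a trimethylsilyl group and C6 carries one hydrogen. On the right stands one neutral molecule, a five-membered ring of four carbons and one nitrogen. Two bonds are new on that side, C8-C6 and C1-C7, and no atom leaves either partner. C6-C7, a triple bond in the alkyne, is a double bond in the ring. The carbon-nitrogen double bond of the ylide is gone: N3 has three single bonds in the ring molecule, to its methyl group, to C1 and to C8. C8 is drawn as a stereocentre with one defined configuration, bearing its hydrogen and its cyano group.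

The energies are electronic, in the gas phase; only the level of the energy changes: the geometries are those of B3LYP-D3(BJ)/def2-SVP; a reaction energy is the difference between the separate, relaxed molecules of the two sides. This step's reaction energy reads -66.9 kcal/mol at B3LYP-D3(BJ)/def2-SVP and -60.0 kcal/mol at B3LYP-D3(BJ)/def2-TZVP: a shift of +6.9 kcal/mol. In this class, with 482 steps counted, the median shift is +7.2 kcal/mol and eight of ten fall between +5.8 kcal/mol and +8.2 kcal/mol; this step, one of those counted, lies inside that span. As to a further step of the class, add 7.2 kcal/mol to the value at B3LYP-D3(BJ)/def2-SVP, and the result estimates its reaction energy at B3LYP-D3(BJ)/def2-TZVP, usually to within 1.4 kcal/mol, that span's farthest reach from its median; that margin is on the change of level alone. On this step: -66.9 kcal/mol plus 7.2 kcal/mol gives -59.7 kcal/mol; the value computed at B3LYP-D3(BJ)/def2-TZVP is -60.0 kcal/mol, 0.3 kcal/mol away, inside the margin.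

How often such an estimate holds was counted on some computed cases of the class; for further cases it may hold less often.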